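`CO[c:8]1[cH:6][cH:2]o[cH:4]1.FC(F)(F)[CH:1]=[O:5]>>CO[C:8]1=[CH:6][C@H:2]2O[C@@H:4]1[O:5][C@H:1]2C(F)(F)F`

`CO[c:8]1[cH:6][cH:2]o[cH:4]1.C[CH:1]=[O:5]>>CO[C:8]1=[CH:6][C@H:2]2O[C@@H:4]1[O:5][C@H:1]2C`

Read from left to right, both reactions drawn here are of one class: each is a hetero-Diels-Alder reaction of a diene with a heterodienophile.

One group is the whole change between the two structures: the trifluoromethyl member has a trifluoromethyl group on C1, and the methyl member has a methyl group there. The diene in both is one furan, a five-membered ring of C2, C6, C8, C4 and one oxygen, with a methoxy group on C8. The heterodienophile is an aldehyde, trifluoroacetaldehyde in the trifluoromethyl member and acetaldehyde in the methyl member; in each, C1 carries one hydrogen and the varied group, and C1-O5 is the carbon-oxygen double bond. Two bonds form, C2-C1 and C4-O5, and no bond breaks outright. C1-O5 drops to a single bond, as do C2-C6 and C8-C4, while C6-C8 rises to a double bond. The varied group sits directly on C1, an atom of the new bond C2-C1. Each product is a bridged bicycle. A new six-membered ring runs through C2, C6, C8, C4, O5 and C1, and the furan oxygen stays bonded to C2 and C4 as the bridge. C4 ends with two oxygens on it, the methoxy group stays on C8, and C1 ends as a ring carbon with its hydrogen and the varied group.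

Every barrier below is computed at B3LYP-D3(BJ)/def2-SVP in the gas phase; the zero of both barriers is the separated molecules; at 1.0 kcal/mol or less a gap counts as too close to call; both kinds of energy rest on the geometries computed at B3LYP-D3(BJ)/def2-SVP, and the harmonic frequencies are computed there too; zero-point-corrected means that the zero-point energy of the harmonic vibrations is added to the electronic energy.

The trifluoromethyl member's barrier stands at 9.7 kcal/mol and the methyl member's at 24.2 kcal/mol in electronic energy; the gap is 14.5 kcal/mol, and the lower barrier is the trifluoromethyl member's.

The trifluoromethyl member comes to a barrier of 11.4 kcal/mol in the zero-point-corrected energy, the methyl member to one of 26.3 kcal/mol: the trifluoromethyl member has the lower barrier, by 14.9 kcal/mol.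

From electronic energy to the zero-point-corrected energy the trifluoromethyl member's barrier moves by +1.7 kcal/mol and the methyl member's by +2.1 kcal/mol; the methyl member's barrier less the trifluoromethyl member's makes a gap of +14.5 kcal/mol before the change and of +14.9 kcal/mol after, a move of 0.4 kcal/mol.

For the 509 pairs counted in this class, which 516 reactions make up, by size, the median move is 2.1 kcal/mol for a barrier and 0.2 kcal/mol for a gap, and eight gaps of ten move by 0.4 kcal/mol or less; among the 357 pairs with a called gap in electronic energy the order is the same in the zero-point-corrected energy for 344, the other way round for none and too close to call for 13; this pair is one of those counted.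

With a further pair of the class in view, take the gap in electronic energy as the estimate of the gap in the zero-point-corrected energy, usually to within 0.4 kcal/mol; against a gap's 0.2 kcal/mol, a barrier's own median move is 2.1 kcal/mol: twice as much or more; what is counted is what the change of the kind of energy does to a pair's gap, not the error of the harmonic treatment.

This pair's own move of the gap, 0.4 kcal/mol, lies within the 0.4 kcal/mol that covers eight cases of ten; and the order stands: the lower barrier is the trifluoromethyl member's in electronic energy and in the zero-point-corrected energy.

How often such an estimate holds was counted on some computed cases of the class; for further cases it may hold less often.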